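I start from the drawing: `C[SiH2:3][C:8](c1ccccc1Cl)=[O:5]>>C[SiH2:3][O:5][C:8]c1ccccc1Cl`. The forecaster thought first of what this would leave behind, a carbene carbon at C8.

I read the atoms for myself. Si3 carries a methyl group and two hydrogens. C8 carries Si3, O5 and the chlorinated ring. The chlorine sits ortho to C8 on that ring. On the right, Si3 is bound to O5, and O5 to C8. C8 now has two neighbours, O5 and the ring. So Si3-C8 breaks, Si3-O5 forms, and C8-O5 drops to a single bond. Three atoms do all the changing: Si3, C8 and O5. The ring and the methyl group stay as drawn. As drawn, from left to right, this step is a 1,2-shift of silicon from carbon to oxygen in an acylsilane.

Now the forecast, step by step. The forecaster reasoned that the new silicon-oxygen bond would be strong. It thought that turning a carbonyl into a carbene would cost a great deal. The product should therefore lie well above the reactant in free energy. The forecaster concluded that the transition state should be late. It would resemble the product, with Si3-C8 largely broken and Si3-O5 fairly well developed. The forecaster assumed a normal length for each of the two bonds as its endpoint. Si3-C8 should stretch clearly beyond its normal length, and Si3-O5 should stay slightly longer than in the product. The forecaster judged the barrier from silyl migrations to oxygen that form carbenes.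

I keep all that in mind and open the calculation. One question at a time. I want the energy first, then the geometry. I need the ground rules of the numbers before I use any. What follows is free energy (low modes after Grimme, 1 atm) at ωB97M-V/def2-TZVP on geometries from B3LYP-D3(BJ)/def2-SVP in the gas phase, with each barrier counted from the minimum at the reactant end of the path, wherever nothing else is named.

How high is the climb from the acylsilane? The calculation gives a barrier that comes to 28.3 kcal/mol above the minimum at the reactant end of the path, in free energy (low modes after Grimme, 1 atm) at ωB97M-V/def2-TZVP//B3LYP-D3(BJ)/def2-SVP in the gas phase. The blind forecast of 28.0 kcal/mol for the barrier in free energy (low modes after Grimme, 1 atm) above the minimum at the reactant end of the path at ωB97M-V/def2-TZVP//B3LYP-D3(BJ)/def2-SVP in the gas phase came out 0.3 kcal/mol too low, which counts as a hit.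

Where does the step end? Next comes a reaction energy of 25.1 kcal/mol between the minima at the two ends of the path, in free energy (low modes after Grimme, 1 atm) at ωB97M-V/def2-TZVP//B3LYP-D3(BJ)/def2-SVP in the gas phase.

Now the geometry, one bond at a time. The structure at the saddle point has a single imaginary frequency of 109i cm-1. I take the bond that has to break. The reactant has Si3-C8 measuring 1.95 Å at the reactant end of the path. The optimised saddle point has Si3-C8 measuring 2.09 Å at the transition state. The forecast of 2.32 Å for Si3-C8 came out 0.23 Å too long.

I turn to the bond that has to form. The product has Si3-O5 measuring 1.73 Å at the product end of the path. The saddle point has Si3-O5 measuring 1.82 Å at the transition state. The forecast of 1.90 Å for Si3-O5 came out 0.08 Å too long, which counts as a hit.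

I move from distances to bonding. By bond order is meant the Wiberg bond order in the IAO basis, by charge the IAO charge, at B3LYP-D3(BJ)/def2-SVP. The saddle point carries an Si3-O5 bond order of 0.47 at the transition state and an Si3-C8 bond order of 0.45. Beside these stands a C8-O5 bond order of 1.51.

Next I look at where the charge sits, atom by atom. Silicon pairs a charge of 0.72 e on Si3 at the reactant end of the path with a charge of 0.96 e on Si3 at the transition state. Carbon pairs a charge of 0.12 e on C8 at the reactant end of the path with a charge of 0.02 e on C8 at the transition state. Oxygen pairs a charge of -0.39 e on O5 at the reactant end of the path with a charge of -0.48 e on O5 at the transition state.

What moves in the imaginary mode? Of the stretching of the two forming and breaking bonds in the imaginary mode, Si3-C8 makes up 78%. I note one more figure for the pair. The saddle point shows a synchronicity of 0.88 at the transition state.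

Last question: how far has each bond come on its way from one end of the path to the other? Si3-O5 stands at 67% of its change in bond order at the transition state. Si3-C8 stands at 52% of its change in bond order. The two forming and breaking bonds have made 60% of their change in bond order on average. As for the look of the saddle point, the blind forecast that the transition state would be late does not hold: the saddle point is central.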